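Which bonds change in the step `C[c:1]1[c:2](O)o[cH:4][cH:5]1>>C[C:1]1=[CH:5][CH:4]2O[C:2]21O`, and how far is its barrier corrected? A class here gathers steps in which the same bonds change; in this step a carbon-carbon bond forms, an aromatic carbon-carbon bond becomes a double bond, two aromatic carbon-carbon bonds become single bonds and two aromatic carbon-oxygen bonds become single bonds; its fellow members are steps that start from one molecule, from a public data set, recomputed here. Of a structure only the changing bonds, and which of them have an atom in common, decide on membership; 10 non-hydrogen atoms is the largest member's size.

The reactant is a furan with two substituents on neighbouring ring carbons: C2 carries the hydroxy group and C1 carries the methyl group. C2 is also bonded to the ring oxygen, and the other carbon on that oxygen is C4. C4 and C5 each carry one hydrogen, and C5 links C4 to C1. The five ring atoms are thus C1, C2, the oxygen, C4 and C5. As drawn, C2 and C4 are joined through the oxygen on one side and through C1 and C5 on the other, with no direct bond between them.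

Reactant and product are isomers. The bond C2-C4 forms across the ring. C2-C1 drops to a single bond, C4-C5 drops to a single bond, and C1-C5 rises to a double bond. The product `C[C:1]1=[CH:5][CH:4]2O[C:2]12O` is bicyclic: C2-C4 is shared by a new three-membered ring of C2, C4 and the oxygen and a new four-membered ring of C1, C2, C4 and C5. C2 now bears the hydroxy group, the oxygen, C1 and C4, while C4 bears its hydrogen, the oxygen, C2 and C5.

One level throughout, B3LYP-D3(BJ)/def2-SVP, gas phase, geometries and harmonic frequencies included; in this class one molecule passes through the saddle point; each barrier is taken from the minimum at the reactant end of the path. At absolute zero the vibrations still hold energy, the zero-point energy; its change up to the saddle point corrects the electronic barrier. For this step the calculation gives 94.0 kcal/mol in electronic energy and 91.4 kcal/mol with zero-point energy: its correction is -2.6 kcal/mol. Counted over 57 of the class's steps, the correction has a median of -2.8 kcal/mol; the middle four fifths reach from -3.2 kcal/mol to -2.1 kcal/mol; the step told here lies inside that range. To estimate a further step of this class, take 2.8 kcal/mol off its electronic barrier and expect to be within 0.7 kcal/mol, as for at least four in five counted steps. 94.0 kcal/mol less 2.8 kcal/mol leaves 91.2 kcal/mol; computed: 91.4 kcal/mol; the gap, 0.2 kcal/mol, lies inside the margin.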